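Start with what is drawn. The reactant `[H]/N=[CH:7]\[C:6](=C)[C:5](=O)[NH:2]N` is a short chain. C6 sits in the middle and carries a terminal methylene group. On one side it is joined to C7, the carbon of an imine whose nitrogen bears a hydrogen. On the other side it is joined to C5, a carbonyl carbon. C5 is bonded to N2, and N2 carries one hydrogen and an amino group. The products are `C=[C:6]=[C:5]=O` and `[H]/N=[CH:7]\[NH:2]N`.

Three bonds are redrawn between the two sides. N2-C7 forms. C6-C7 breaks. N2-C5 breaks. The atoms N2, C5, C6 and C7 close a ring of four at the transition state, so the nitrogen passes from the carbonyl carbon to the imine carbon while the three-carbon piece is set free.

What would one expect from these structures alone? The forecaster reasoned that the lone pair on N2 would be sharpened by the neighbouring amino nitrogen, and that C7 should be ready to accept it. It therefore expected N2-C7 to change before C6-C7. The forecaster thought that C6-C7 would resist stretching until the nitrogen had committed. The forecaster pictured a path through one transition state in two distinguishable stages, with bond making expected to come before the double cleavage. The forecaster judged the step to be strongly uphill, so it expected a late transition state. From the four-centre character and the uphill energy it guessed a value for the barrier.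

Now the walk along the path, from the reactant end. Two conventions are needed beforehand: bond orders are Wiberg bond orders in the IAO basis, and energies are given in electronic energy at B3LYP-D3(BJ)/def2-SVP in the gas phase, unless something else is named, and a barrier is counted from the minimum at the reactant end of the path.

The place to look on the way up is the four-membered ring, where the nitrogen has two carbon neighbours to watch. The calculation gives a point on the climb: at 26% of the stretch of the path in which the bonds change the electronic energy at B3LYP-D3(BJ)/def2-SVP in the gas phase is 59.2 kcal/mol above the minimum at the reactant end of the path, with N2-C7 at 1.89 Å (bond order 0.29), C6-C7 at 1.69 Å (0.86), N2-C5 at 1.47 Å (0.92).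

Where is the top? The calculation places it such that the transition state comes at 44% of the stretch of the path in which the bonds change. On the position: the blind forecast that the transition state would be late does not hold: judged by how far the bond changes have come, the transition state is central.

How do the new bond and the carbon-carbon cleavage stand to each other there? By the calculated bond orders, at the transition state, N2-C7 and C6-C7 are about equally far along. On the sequence: the blind forecast that N2-C7 would change before C6-C7 along the path does not hold: along the path N2-C7 and C6-C7 change together. On the shape of the path: the forecast that the path would run in two stages does not hold: the path has a single stage.

Beyond the top, the thing to watch is the remaining link between the two fragments, the bond from the nitrogen to the carbonyl carbon. On the product side the calculation shows that at 75% of the stretch of the path in which the bonds change the electronic energy at B3LYP-D3(BJ)/def2-SVP in the gas phase is 62.1 kcal/mol above the minimum at the reactant end of the path, with N2-C7 at 1.43 Å (bond order 1.00), C6-C7 at 2.60 Å (0.03), N2-C5 at 1.94 Å (0.35).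

That leaves the height of the climb. The calculation gives a 79.6 kcal/mol barrier in electronic energy above the minimum at the reactant end of the path at B3LYP-D3(BJ)/def2-SVP in the gas phase. Energies taken again on the same geometries give an 82.4 kcal/mol barrier in electronic energy above the minimum at the reactant end of the path at ωB97M-V/def2-TZVP//B3LYP-D3(BJ)/def2-SVP in the gas phase. On the height: the blind forecast of 52.0 kcal/mol for the barrier in electronic energy above the minimum at the reactant end of the path at B3LYP-D3(BJ)/def2-SVP in the gas phase came out 27.6 kcal/mol too low.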